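Question: in the step `F[B:9](F)[CH2:8]/[CH:4]=[CH:5]/Cl>>F[B:9](F)[C@H:5](Cl)[CH:4]=[CH2:8]`, how far along its path does the saddle point lie, and where does that stand among the steps of its class?

B9-C5 forms and B9-C8 breaks: one bond is made and one is lost, both at the same boron atom. The step drawn here, read from left to right, is a 1,3-borotropic shift of an allylboron compound.

The reactant `F[B:9](F)[CH2:8]/[CH:4]=[CH:5]/Cl` is a neutral open-chain molecule built on three carbons in a row, C8, C4 and C5. B9 bears two fluorine atoms and has C8 as its third neighbour. C8 is a methylene carbon with two hydrogens. C4 carries one hydrogen and is joined to C5 by the double bond of the reactant. C5 carries one hydrogen and the chlorine atom.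

The product `F[B:9](F)[C@H:5](Cl)[CH:4]=[CH2:8]` holds the same atoms in a new arrangement. It is an isomer of the reactant. B9, still with its two fluorine atoms, is now bonded to C5. C5 thereby has four different neighbours, namely B9, the chlorine atom, one hydrogen and C4, and it is drawn as a stereocentre with one defined configuration. C8 has become a methylene end with its two hydrogens and no boron on it.

The boron atom thus moves from one end of the three-carbon chain to the other, and C4 stays in the middle with no bond to boron on either side of the arrow. C8-C4 rises to a double bond. C4-C5 drops to a single bond. The double bond of the chain therefore changes sides at C4. No hydrogen, fluorine or chlorine atom changes its partner in this step.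

The reacting atoms are B9, C8, C4 and C5, and their groups differ. The migrating boron bears the two fluorine atoms. The carbon it leaves, C8, bears hydrogens alone. The central carbon, C4, bears one hydrogen. The carbon it reaches, C5, bears the chlorine atom, so boron and chlorine end up on one carbon.

A bond's progress is the share made of its change in Wiberg bond order from end to end of the path; the energies, electronic, in the gas phase, at B3LYP-D3(BJ)/def2-SVP, count from the minimum at the reactant end of the path. 35.1 kcal/mol is the barrier, +2.2 kcal/mol the reaction energy. At the saddle point B9-C5 measures 1.81 Å (bond order 0.54) and B9-C8 measures 1.85 Å (bond order 0.51). The 155 steps of its class, computed alike, have a median of 54% for how far the two forming and breaking bonds have come at the saddle point, and eight of ten lie between 50% and 59%; here it is 52% on the mean: this step lies inside that span. Halved at the median of their reaction energies, +4.5 kcal/mol, these steps show a median of 53% at the saddle points of the less uphill half and of 54% in the other half: within a point of each other: in this class the two halves do not part; this step is of the less uphill half. Taken class by class, 167 classes computed alike: the classes' saddle points lie at a median of 26% in the third with the most downhill median reaction energies (-107.9 kcal/mol to -35.0 kcal/mol), 39% in the middle third, 51% in the third at the uphill end (-7.8 kcal/mol to +38.4 kcal/mol); this step's class, at +4.5 kcal/mol, belongs to the last third; for related steps textbooks know this direction, the more downhill the earlier the saddle point, as the Hammond postulate. A next step of this step's class has 5 points to allow for around the class's median: eight of ten or more of its steps keep within that.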